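Study notes, from the reactant end of the path, where the two partners stand as drawn: `C[C:3](C)=[CH2:4].CN/[C:2]([OH:5])=[CH:7]/C>>CN[C:2](=[O:5])[CH:7](C)[C:3](C)(C)[CH3:4]`. In `[CH2:4]=[C:3](C)C`, C3 and C4 share a double bond; C3 carries two methyl groups and C4 is a methylene end. In `C/[CH:7]=[C:2](\[OH:5])NC`, C2 carries O5 with its hydrogen H5, plus the methylamino nitrogen, and shares a double bond with C7, which carries one methyl group and one hydrogen.

Now the product side, `CN[C:2](=[O:5])[CH:7](C)[C:3](C)(C)[CH3:4]`. The former H5 sits on C4, which has become a methyl group. C3 is bonded to C7 and carries three methyl groups, C4 among them. C2 and O5 make up the amide carbonyl, and O5 has lost H5.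

Setting the two sides against each other: C4-H5 forms, C3-C7 forms and O5-H5 breaks. C2-O5 rises to a double bond. C7-C2 drops to a single bond. C3-C4 drops to a single bond. The atoms in play are H5, O5, C2, C7, C3 and C4, and in the calculation the reacting atoms form a ring of six atoms at the transition state.

For the bonds, by bond order is meant the Wiberg bond order in the IAO basis, by charge the IAO charge. For the energies, barriers are counted from the complex of the two partners; unless something else is named they are given in electronic energy, in the gas phase, at B3LYP-D3(BJ)/def2-SVP.

The atoms to look at are H5 with O5 and C4, and the pair C3 and C7. At 2% of the stretch of the path in which the bonds change the electronic energy at B3LYP-D3(BJ)/def2-SVP in the gas phase is 9.2 kcal/mol above the complex of the two partners, with C4-H5 at 1.88 Å (bond order 0.08), C3-C7 at 2.77 Å (0.05), O5-H5 at 0.99 Å (0.76). The path runs in one stage.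

Where does the transition state lie? The transition state lies at 37% of the stretch of the path in which the bonds change.

How high does the path stand at that transition state? The calculation gives a barrier of 18.7 kcal/mol in electronic energy above the complex of the two partners at B3LYP-D3(BJ)/def2-SVP in the gas phase. Beside it stands a barrier of 25.1 kcal/mol in electronic energy above the complex of the two partners at ωB97M-V/def2-TZVP//B3LYP-D3(BJ)/def2-SVP in the gas phase.

How far have the bond changes come there? Judged by how far the bond changes have come, the transition state is early.

And the two bonds to H5, O5-H5 and C4-H5: how do they stand against each other at the transition state? O5-H5 and C4-H5 are about equally far along at the transition state.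

Back to H5 with O5 and C4, and to C3 with C7. At 37% of the stretch of the path in which the bonds change the electronic energy at B3LYP-D3(BJ)/def2-SVP in the gas phase is 18.7 kcal/mol above the complex of the two partners, with C4-H5 at 1.45 Å (bond order 0.38), C3-C7 at 2.41 Å (0.30), O5-H5 at 1.17 Å (0.48). The point at 37% of that stretch is not the path's end: its energy stands 63.0 kcal/mol above the minimum at the product end of the path. The whole step comes with a -44.3 kcal/mol reaction energy in electronic energy between the minima at the two ends of the path at B3LYP-D3(BJ)/def2-SVP in the gas phase.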